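In the drawing `C[B@@H-:6](c1c(F)c(F)c(F)c(F)c1F)[N+:9](C)=[CH2:3]>>C[B:6](c1c(F)c(F)c(F)c(F)c1F)[N:9](C)[CH3:3]`, boron B6 on the left carries four groups: a methyl group, a pentafluorophenyl ring joined through one ring carbon, the hydrogen H6, and the nitrogen N9. N9 holds a methyl group of its own beside B6, and it is double-bonded to C3, a methylene end with two hydrogens. The starting molecule is neutral overall, with a formal plus charge on N9 and a formal minus charge on B6. B6 and C3 are not bonded to each other, and both are bonded to N9, so they stand on either side of one nitrogen. The step moves a single hydrogen across that nitrogen. The B6-H6 bond breaks and the new H6-C3 bond forms, handing H6 from boron to carbon. C3-N9 drops to a single bond. The product is a neutral compound with no formal charges: C3 has become a methyl group, which gives N9 two methyl groups alongside its bond to boron, and B6 now bears three groups and no hydrogen. The numbers of 57 reactions of our own computing, each, as drawn, a hydride shift from boron to carbon in the Lewis adduct of a borane and an imine, stand together on a card (a summary in numbers, counted over reactions of one class) of this reaction's class; without exception they start from the adduct of borane, dimethylborane, or another borane with a hydrogen on boron, and the N-methylimine of cyclobutanone, an imine of formaldehyde, an imine of acetone, or an N-methyl ketimine with two identical carbon groups on the imine carbon, and have their barrier counted from that adduct, not from the free reactants. All energies here are electronic, at ωB97M-V/def2-TZVP//B3LYP-D3(BJ)/def2-SVP in the gas phase, and a barrier is measured from the minimum at the reactant end of the path. Eight of ten barriers of the card lie between 20.9 kcal/mol and 28.8 kcal/mol; the median is 25.1 kcal/mol. Estimating each member by the median of all the others gives a mean absolute error of 2.6 kcal/mol, and 49% of the members come out within two kcal/mol. Made without this reaction, the estimate is 25.0 kcal/mol. This reaction's barrier from the calculation itself is 28.5 kcal/mol. Against the card's middle eight tenths this barrier lies inside the span. By 3.5 kcal/mol the estimate is too low: a miss larger than the card's mean error, 2.6 kcal/mol. At the saddle point, for H6-C3 the card's middle eight tenths run from 1.88 Å to 1.99 Å, the card's estimate is 1.93 Å, the calculated length 1.91 Å; for B6-H6 the card's middle eight tenths run from 1.25 Å to 1.27 Å, the card's estimate is 1.26 Å, the calculated length 1.26 Å.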